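`C[C@:11]12[CH:4]=[CH:8][C@H:2]([O:10][C:6]1=O)[C:3](c1cccs1)=[CH:7]2>>C[c:11]1[cH:4][cH:8][cH:2][c:3](-c2cccs2)[cH:7]1.O=[C:6]=[O:10]`

`O=[C:6]1[O:10][C@@H:2]2[CH:8]=[CH:4][C@@:11]1(Cl)[CH:7]=[C:3]2c1cccs1>>O=[C:6]=[O:10].Cl[c:11]1[cH:4][cH:8][cH:2][c:3](-c2cccs2)[cH:7]1`

One class holds both reactions shown: taken from left to right as drawn, either one is a retro-Diels-Alder loss of carbon dioxide from the bicyclic adduct of a 2-pyrone and an alkyne.

The single change between the two structures is the group on C11: a methyl group in the methyl member, a chlorine atom in the chloro member. On the left-hand side of each reaction stands one bicyclic molecule. Its six-membered carbon ring holds two drawn double bonds and carries a thienyl group. C11 and C2 of that ring are also linked by a bridge of two atoms, the carbonyl carbon C6 and the oxygen O10. On the right-hand side stand two molecules: carbon dioxide, made up of C6, O10 and the carbonyl oxygen, and a benzene ring that carries the thienyl group on C3 and the varied group on C11. Two bonds are gone: C11-C6 and C2-O10. No bond on the right-hand side joins two atoms that are unbonded on the left-hand side. O10-C6 rises to a double bond. C11-C4, C11-C7, C8-C2 and C2-C3 gain double-bond character in the benzene ring. C4-C8 and C7-C3, double on the left-hand side, are bonds of that ring on the right-hand side. On both sides the varied group sits directly on C11, an atom whose bonds change: to C6 on the left-hand side, to C4 and C7 on the right-hand side. C2-O10 lies further off, across the ring.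

The four numbers rest on the structures optimised at B3LYP-D3(BJ)/def2-SVP, on which the harmonic frequencies are computed at the same level; right-hand side less left-hand side, taken between the separate, relaxed molecules of the two sides: that is either member's reaction energy; the level B3LYP-D3(BJ)/def2-SVP and the gas phase are common to the four reaction energies; lower means further towards the negative; at 1.0 kcal/mol or less apart, two reaction energies are too close to call; free energy is meant at 298.15 K, with each molecule as an ideal gas at 1 atm; one molecule ends as two in both reactions: translation and rotation are gained at the cost of vibration, a gain of entropy that the free energy counts and the electronic energy does not. The methyl member's reaction energy in electronic energy amounts to -45.8 kcal/mol, the chloro member's to -50.8 kcal/mol, so that the chloro member lies 5.0 kcal/mol lower. In free energy, -60.2 kcal/mol is computed as the reaction energy of the methyl member, -63.9 kcal/mol as that of the chloro member, so that the chloro member lies 3.7 kcal/mol lower. Subtracting the methyl member's reaction energy from the chloro member's gives the energy of a formal exchange: the chloro member's reaction forwards, the methyl member's backwards. On going from electronic energy to free energy the reaction energy of the methyl member shifts by -14.4 kcal/mol, the one of the chloro member by -13.1 kcal/mol: the difference goes from -5.0 kcal/mol to -3.7 kcal/mol, a change of 1.3 kcal/mol. For this class the count runs over 326 pairs, which draw on 245 reactions: signs aside, the median is 13.4 kcal/mol for a reaction energy's shift and 0.4 kcal/mol for a difference's change, and 0.8 kcal/mol bounds the change in eight pairs out of ten; of 247 pairs with a lower member in electronic energy, that member is still the lower in free energy in 213, the other one in none, and the call is too close in 34; that count includes this pair. For one more pair from the class, carry the difference in electronic energy over unchanged; eight times out of ten the difference in free energy lies within 0.8 kcal/mol of that; the ranking is kept in 213 of 247 ranked pairs; single reaction energies are shifted at least twice as much, 13.4 kcal/mol against 0.4 kcal/mol in the median; the counts compare one setting with the other and give no verdict on the harmonic treatment. Carried over unchanged, this pair's difference would be off by 1.3 kcal/mol, outside the 0.8 kcal/mol allowed; the ranking is the same both times: the chloro member lies lower in electronic energy and in free energy.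

How often such an estimate holds was counted on some computed cases of the class; for further cases it may hold less often.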